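Which bonds are made and which are lost in `CC(=O)[N-:2][N+:7](C)=[CH2:5].CO[CH:6]=[CH2:4]>>CO[C@H:6]1[N:2](C(C)=O)[N:7](C)[CH2:5][CH2:4]1`, and what stands at the reacting atoms? The step drawn here, read from left to right, is a 1,3-dipolar cycloaddition of an azomethine imine to an alkene. Two bonds form: C5-C4 joins the two molecules at their methylene ends, and N2-C6 joins the anionic nitrogen of the dipole to the methoxy-bearing carbon of the alkene. C5-N7 drops to a single bond, and C4-C6 drops to a single bond. Two molecules stand on the left. One is the azomethine imine: N7 carries the formal positive charge, a methyl group and the double bond to the methylene carbon C5, while N2, bonded to N7, carries the formal negative charge and an acetyl group. The other is methyl vinyl ether, in which C6 bears the methoxy group and one hydrogen, and C4 is a terminal methylene. One neutral molecule with a five-membered ring stands on the right. Its ring runs N2, N7, C5, C4, C6 and back to N2. C6 is drawn as a stereocentre, with bonds to N2, C4, the methoxy oxygen and one hydrogen. Electronic energies in the gas phase are used throughout; one set of geometries, optimised at B3LYP-D3(BJ)/def2-SVP, serves both levels; each reaction energy is taken between the separate, relaxed molecules of the two sides. The reaction energy of this step is -49.2 kcal/mol at B3LYP-D3(BJ)/def2-SVP, -40.9 kcal/mol at B3LYP-D3(BJ)/def2-TZVP: a shift of +8.3 kcal/mol. Among the 238 steps counted for this class, the same change of level shifts the reaction energy by +8.8 kcal/mol in the median, by +8.0 kcal/mol to +10.1 kcal/mol in eight of ten; among those counted, this step lies inside that span. On a further step of the class, add 8.8 kcal/mol to the value at B3LYP-D3(BJ)/def2-SVP, and the result estimates that step's reaction energy at B3LYP-D3(BJ)/def2-TZVP, allowing 1.3 kcal/mol, that span's farthest reach from its median; that margin is on the change of level alone. Applied to this step, the rule turns -49.2 kcal/mol into -40.4 kcal/mol (plus 8.8 kcal/mol), against -40.9 kcal/mol at B3LYP-D3(BJ)/def2-TZVP, 0.5 kcal/mol away, inside the margin.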